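Study notes on `C/[N+:5]([O-:4])=[CH:9]/C1CC1.C[C:7](CC#N)=[CH2:8]>>C[N:5]1[O:4][CH2:8][C@@:7](C)(CC#N)[C@H:9]1C1CC1`, reading the drawing first. C9 carries a cyclopropyl group and one hydrogen, and its neighbour N5 carries a methyl group and O4. On the other partner, C8 is a bare methylene end, while C7 carries a methyl group and a cyanomethyl arm. As drawn, from left to right, this step is a 1,3-dipolar cycloaddition of a nitrone to an alkene. Two bonds form: C9-C7 and O4-C8. C9-N5 drops to a single bond, and C7-C8 drops to a single bond. The product `CN1OC[C@@](C)(CC#N)[C@H]1C1CC1` holds a five-membered ring.

Before any numbers, the blind forecast. The forecaster reasoned that a cyano group one carbon away from the alkene would activate it only weakly. The forecaster judged the nitrone unactivated as well. The forecaster concluded that the barrier should be of middling height. The forecaster reasoned that two sigma bonds gained for two pi bonds should make the step strongly exothermic. The forecaster expected the quaternary centre at C7 beside the new stereocentre at C9 to cost a little of that.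

Now the energies. What follows is electronic energy at ωB97M-V/def2-TZVP on geometries from B3LYP-D3(BJ)/def2-SVP in the gas phase, with each barrier counted from the separated molecules, wherever nothing else is named. The saddle point in the calculation is endo. The climb to it comes out as an 18.2 kcal/mol barrier at ωB97M-V/def2-TZVP//B3LYP-D3(BJ)/def2-SVP in the gas phase, in electronic energy, above the separated molecules. The blind forecast of 19.5 kcal/mol for the barrier in electronic energy above the separated molecules at ωB97M-V/def2-TZVP//B3LYP-D3(BJ)/def2-SVP in the gas phase turned out 1.3 kcal/mol too high, which counts as a hit.

Next, the kind of energy, one step at a time. With zero-point energy the figure is a 19.7 kcal/mol barrier at ωB97M-V/def2-TZVP//B3LYP-D3(BJ)/def2-SVP in the gas phase, in electronic energy with zero-point energy, above the separated molecules. Enthalpy comes next, with an 18.9 kcal/mol barrier at ωB97M-V/def2-TZVP//B3LYP-D3(BJ)/def2-SVP in the gas phase, in enthalpy, above the separated molecules. The harmonic free energy stands at a 34.2 kcal/mol barrier at ωB97M-V/def2-TZVP//B3LYP-D3(BJ)/def2-SVP in the gas phase, in free energy (harmonic, 1 atm), above the separated molecules.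

The treatment after Grimme gives each vibration an entropy between that of a harmonic oscillator and that of a free rotor, closer to the rotor the softer the vibration, while zero-point energy and enthalpy stay harmonic. That treatment yields a 34.1 kcal/mol barrier at ωB97M-V/def2-TZVP//B3LYP-D3(BJ)/def2-SVP in the gas phase, in free energy (low modes after Grimme, 1 atm), above the separated molecules. Changing the standard state brings a 32.3 kcal/mol barrier at ωB97M-V/def2-TZVP//B3LYP-D3(BJ)/def2-SVP in the gas phase, in free energy (harmonic, 1 M), above the separated molecules. The same change with the Grimme low modes brings a 32.2 kcal/mol barrier at ωB97M-V/def2-TZVP//B3LYP-D3(BJ)/def2-SVP in the gas phase, in free energy (low modes after Grimme, 1 M), above the separated molecules.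

Second question: from where is the count made? Counted from the complex of the two partners the barrier in electronic energy at B3LYP-D3(BJ)/def2-SVP in the gas phase is 13.0 kcal/mol higher than counted from the separated molecules. The depth of the complex is no sharp number here: in a double-zeta basis close partners borrow each other's basis functions, and that lowers both the complex and the transition state by a few kcal/mol against the separated molecules. The calculation has a 28.1 kcal/mol barrier at ωB97M-V/def2-TZVP//B3LYP-D3(BJ)/def2-SVP in the gas phase, in electronic energy, above the complex of the two partners. Free energy from that complex stands at a 31.9 kcal/mol barrier at ωB97M-V/def2-TZVP//B3LYP-D3(BJ)/def2-SVP in the gas phase, in free energy (harmonic, 1 M), above the complex of the two partners.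

Last, where the step leads. The step has a reaction energy of -31.9 kcal/mol at ωB97M-V/def2-TZVP//B3LYP-D3(BJ)/def2-SVP in the gas phase, in electronic energy, between the separate, relaxed molecules of the two sides. On the energy of the whole step, the blind forecast of -30.0 kcal/mol for the reaction energy in electronic energy between the separate, relaxed molecules of the two sides at ωB97M-V/def2-TZVP//B3LYP-D3(BJ)/def2-SVP in the gas phase turned out 1.9 kcal/mol too high, which counts as a hit. The path has a reaction energy of -17.8 kcal/mol at ωB97M-V/def2-TZVP//B3LYP-D3(BJ)/def2-SVP in the gas phase, in electronic energy, between the minima at the two ends of the path. The same path shows a reaction energy of -10.4 kcal/mol at B3LYP-D3(BJ)/def2-SVP in the gas phase, in electronic energy, between the minima at the two ends of the path.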